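What happens in `C[C:4](C)=[N:3][CH2:9][NH:1]C>>C[C:4](C)([N:3]=[CH2:9])[NH:1]C`, and how far does the barrier of this step move between two kinds of calculation?

The bonds to reckon with are N1-C4, which has to be made, and C9-N1, which has to be broken. In this step, as in every member of its class, a carbon-nitrogen bond forms, a carbon-nitrogen bond breaks, a carbon-nitrogen single bond becomes a double bond and a carbon-nitrogen double bond becomes a single bond; the members are steps that start from one molecule, all from a public data set and recomputed here. The sorting looks at the changing bonds and at which of them share an atom, at nothing beyond in the molecule; the members hold up to 10 non-hydrogen atoms.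

Now read the reactant `C[NH:1][CH2:9][N:3]=[C:4](C)C` along its chain. N1 is an amine nitrogen that carries a methyl group and one hydrogen, and it is joined to C9, a methylene carbon with two hydrogens. C9 is joined in turn to N3, an imine nitrogen, and N3 is double-bonded to C4, which bears two methyl groups and no hydrogen. The molecule has no ring as drawn, and no atom in it carries a formal charge. In the step, N1 passes from C9 to C4, the carbon on the other side of N3. C4-N3 drops to a single bond, and C9-N3 rises to a double bond. At the saddle point, the reacting atoms N1, C4, N3 and C9 form a ring of four atoms. What is new in the product `[CH2:9]=[N:3][C:4](C)(C)[NH:1]C` is the N1-C4 bond: C4 now bears two methyl groups, N1 and N3, and C9 is a methylene end double-bonded to N3.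

Both barriers are electronic energies in the gas phase, counted from the minimum at the reactant end of the path, on geometries from B3LYP-D3(BJ)/def2-SVP. 59.1 kcal/mol at B3LYP-D3(BJ)/def2-SVP, 56.5 kcal/mol at ωB97M-V/def2-TZVP: this step's barrier moves by -2.6 kcal/mol between the two. The 116 steps of its class computed alike show -1.3 kcal/mol in the median for that change, eight of ten between -3.4 kcal/mol and +0.4 kcal/mol: this step lies inside that span. A median move of -1.3 kcal/mol is less than the scatter around it: the allowance counts for more than the median; for a next step computed alike expect the barrier at ωB97M-V/def2-TZVP within 2.1 kcal/mol of its barrier at B3LYP-D3(BJ)/def2-SVP plus the class's median: in the class itself that held for eight of ten or more of the steps. Left as it stands, this step's 59.1 kcal/mol at B3LYP-D3(BJ)/def2-SVP lies 2.6 kcal/mol from its barrier at ωB97M-V/def2-TZVP; adding the median gives 57.8 kcal/mol and leaves 1.3 kcal/mol: within the allowance. This step is itself among the 116 steps counted.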